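What happens to the barrier of the step `C=C/[CH:7]=[CH:1]\[CH:8]=[CH:2]/[CH2:6]c1ccc(C)cc1>>C=C[CH2:7]/[CH:1]=[CH:8]\[CH:2]=[CH:6]\c1ccc(C)cc1`, with 4-methylphenyl on C6, when cyclobutyl takes that place in `C=C/[CH:7]=[CH:1]\[CH:8]=[CH:2]/[CH2:6]C1CCC1>>C=C[CH2:7]/[CH:1]=[CH:8]\[CH:2]=[CH:6]\C1CCC1`?

As drawn, C6 holds H6, a second hydrogen, the varied group and C2. In one member the varied group is a six-membered ring joined to C6 through a ring carbon, with a methyl group on the opposite ring carbon. In the other it is a four-membered ring, also joined to C6 through a ring carbon. At the other end of the chain C7, C1, C8, C2 stands C7, which carries a vinyl group in both members. H6 moves from C6 to C7: H6-C6 breaks and H6-C7 forms. In the drawn product C6-C2 and C8-C1 rise to double bonds, while C2-C8 and C1-C7 drop to single bonds. The one change therefore sits directly on an atom that loses a bond.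

The forecaster reasoned that C6 would turn toward a trigonal carbon with a developing p orbital. It expected the pi system of the 4-methylphenyl ring to align with that orbital and spread the electron density. The ring methyl group should add slightly to this donation. The forecaster also argued that a benzylic carbon-hydrogen bond would be easier to stretch than an ordinary allylic one. The cyclobutyl ring should offer no true pi conjugation. The forecaster further reasoned that the new double bond at C6 would be conjugated with the ring in the aryl product, and it expected part of that stabilisation to be felt at the barrier. The forecaster concluded that the 4-methylphenyl member would have the lower barrier, and it also guessed how large the gap would be.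

What follows is electronic energy at ωB97M-V/def2-TZVP on geometries from B3LYP-D3(BJ)/def2-SVP in the gas phase, with each barrier counted from the reactant at its lowest located minimum, wherever nothing else is named. The blind forecast that the 4-methylphenyl member would have the lower barrier holds: the barrier in electronic energy above the reactant at its lowest located minimum at ωB97M-V/def2-TZVP//B3LYP-D3(BJ)/def2-SVP in the gas phase for the 4-methylphenyl member, 39.0 kcal/mol, is lower than that for the cyclobutyl member, 41.9 kcal/mol. The blind forecast of 2.5 kcal/mol for the gap by which the 4-methylphenyl member would lie below the other, both barriers taken in electronic energy above the reactant at its lowest located minimum at ωB97M-V/def2-TZVP//B3LYP-D3(BJ)/def2-SVP in the gas phase, came out 0.4 kcal/mol too small, which counts as a hit. With the group on C6 as the one change in structure, the barrier in electronic energy above the reactant at its lowest located minimum at ωB97M-V/def2-TZVP//B3LYP-D3(BJ)/def2-SVP in the gas phase of the 4-methylphenyl member lies 2.9 kcal/mol below that of the cyclobutyl member.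

Now the two transition states. The bond orders are of Wiberg's kind, in the IAO basis and the charges are IAO charges, at B3LYP-D3(BJ)/def2-SVP. The group stands on C6. The inspection begins at H6-C6, the bond that breaks on that carbon, and goes on to H6-C7, the bond that forms. H6-C7 at the transition state of the 4-methylphenyl member, 1.49 Å, is longer than H6-C6, 1.41 Å. In the other member, H6-C7 at the transition state of the cyclobutyl member, 1.49 Å, is longer than H6-C6, 1.43 Å. Across the pair, the two members are about the same in the H6-C7 distance, the H6-C6 distance, the charge on H6, the charge on C6 and the charge on C7, all at the transition state. As for the position on the path, the transition state is central in both members.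

The step ends at the products `C=CC/C=C\C=C\c1ccc(C)cc1` and `C=CC/C=C\C=C\C1CCC1`, and in the calculation the reaction energy in electronic energy between the reactant and the product, each at its lowest located minimum at ωB97M-V/def2-TZVP//B3LYP-D3(BJ)/def2-SVP in the gas phase for the 4-methylphenyl member, 0.3 kcal/mol, is lower than that for the cyclobutyl member, 2.6 kcal/mol. With the method used for the geometries, the barrier in electronic energy above the reactant at its lowest located minimum at B3LYP-D3(BJ)/def2-SVP in the gas phase for the cyclobutyl member, 39.7 kcal/mol, is higher than that for the 4-methylphenyl member, 35.9 kcal/mol.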